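`CO[B:2](OC)[CH2:6][CH:7]=[CH2:8].[CH2:5]=[O:4]`

C8-C5, B2-O4 and C6-B2 are the bonds to be made and broken in `CO[B:2](OC)[CH2:6][CH:7]=[CH2:8].[CH2:5]=[O:4]>>CO[B:2](OC)[O:4][CH2:5][CH2:8][CH:7]=[CH2:6]`. The step drawn here, read from left to right, is an allylboration of an aldehyde. The boron molecule, `[CH2:8]=[CH:7][CH2:6][B:2](OC)OC`, has B2 bearing two methoxy groups and the methylene carbon C6. C6 is singly bonded to C7, and C7 is doubly bonded to the terminal methylene carbon C8. The partner is formaldehyde, `[CH2:5]=[O:4]`, in which C5 bears two hydrogen atoms and is doubly bonded to O4, so the aldehyde carbon carries no carbon substituent. C8-C5 forms between the terminal alkene carbon and the carbonyl carbon. B2-O4 forms between boron and the carbonyl oxygen, and C6-B2 breaks. C7-C6 rises to a double bond, while C8-C7 and O4-C5 each drop to a single bond. At the saddle point the reacting atoms B2, O4, C5, C8, C7 and C6 form a ring of six atoms, in a boat shape. In the product, `[CH2:6]=[CH:7][CH2:8][CH2:5][O:4][B:2](OC)OC`, B2 bears three oxygen atoms, C5 is a methylene carbon between O4 and C8, and C6 is a terminal alkene carbon. One level throughout, B3LYP-D3(BJ)/def2-SVP, gas phase, geometries and harmonic frequencies included; in this class two molecules meet at the saddle point; each barrier is taken from the separated molecules. A barrier with zero-point energy is the electronic barrier plus the change in the energy that vibrations retain at absolute zero. +2.5 kcal/mol: that is the correction of this step, whose barrier is 4.1 kcal/mol in electronic energy and 6.6 kcal/mol with zero-point energy. Counted over 56 of the class's steps, the correction has a median of +1.9 kcal/mol; the middle four fifths reach from +1.4 kcal/mol to +2.4 kcal/mol; the step told here lies over that range. With only the electronic barrier of a further step in hand: add 1.9 kcal/mol, keep 0.5 kcal/mol as margin; at least four of five counted steps lay inside. Tried on this step: 4.1 kcal/mol and 1.9 kcal/mol add up to 6.0 kcal/mol; the calculation gives 6.6 kcal/mol: 0.6 kcal/mol off, outside the margin.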